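As drawn: `C[C@@H](C1OCCO1)[CH:1]=[O+:6][BH-:4](C)C>>C[C@@H](C1OCCO1)[CH2:1][O:6][B:4](C)C`. On O6 sits the boron, B4, and on C1 a single hydrogen plus the neighbouring carbon, which is a stereocentre. B4 carries two methyl groups and H4, along with a formal minus charge; O6 carries the formal plus charge and is double-bonded to C1. The stereocentre bears a methyl group, a hydrogen and the acetal carbon of a ring. That ring has five atoms: the acetal carbon, two oxygens and two methylene carbons. The reactant is dimethylborane bound through boron to the oxygen of an aldehyde, with C1 as the formyl carbon. One molecule goes in and one comes out: H4 travels from B4 to C1 within the adduct, the H4-C1 bond forms, the B4-H4 bond breaks, and C1-O6 drops to a single bond. The product is an alkoxydimethylborane: C1 is now a methylene group bearing the former H4, B4 is three-coordinate with its two methyl groups and O6, and the formal charges on O6 and B4 are gone.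

This reaction's class has a card (a summary in numbers, counted over reactions of one class), which rests on 37 reactions of our own computing; each is, as drawn, a hydride shift from boron to carbon in the Lewis adduct of a borane and a carbonyl compound; all of them start from the adduct of an aldehyde whose formyl group stands on a saturated carbon, and borane or dimethylborane, and have their barrier counted from that adduct, not from the free reactants. The setting: electronic energy, ωB97M-V/def2-TZVP//B3LYP-D3(BJ)/def2-SVP, the gas phase; a barrier is measured from the minimum at the reactant end of the path. From 11.0 kcal/mol to 14.1 kcal/mol run the middle eight tenths of the card's barriers; the median of all is 13.3 kcal/mol. As an estimate for a member left out, the median of the others has a mean absolute error of 0.9 kcal/mol; for 86% of the members it lies within two kcal/mol. Estimated from the other members alone, this reaction's barrier is 13.3 kcal/mol. For this reaction the calculation gives a barrier of 12.5 kcal/mol. The range of eight in ten of the card's barriers has this one inside it. The estimate stands 0.8 kcal/mol too high, which is about as large as the 0.9 kcal/mol that the card errs by on the mean. At the saddle point, for H4-C1 the card's middle eight tenths run from 1.94 Å to 2.12 Å, the card's estimate is 2.08 Å, the calculated length 1.93 Å; for B4-H4 the card's middle eight tenths run from 1.24 Å to 1.26 Å, the card's estimate is 1.24 Å, the calculated length 1.26 Å.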